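The step as drawn reads `CC(C)(C)[N:8]=[N+:4]=[N-:2].CO/[CH:3]=[CH:9]/C>>CO[C@@H:3]1[N:8](C(C)(C)C)[N:4]=[N:2][C@H:9]1C`. In the azide, a tert-butyl group sits on N8, which is joined to N4, and N4 is joined to the end atom N2. In the alkene, a methoxy group sits on C3 and a methyl group sits on C9, with a double bond between these two carbons.

Two bonds form, N8-C3 and N2-C9. N8-N4 and C3-C9 each drop to a single bond. The product carries a five-membered ring, and in it the carbon with the methoxy group is bonded to the nitrogen with the tert-butyl group. As drawn, from left to right, this step is a 1,3-dipolar cycloaddition of an azide to an alkene.

How high is the barrier of this step? From which starting point is it counted, and what becomes of the figure when the method or the surroundings change?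

For the height, a convention comes first: the level is ωB97M-V/def2-TZVP//B3LYP-D3(BJ)/def2-SVP in the gas phase, the energies are given in electronic energy and a barrier is counted from the separated molecules, unless something else is named. On that footing the saddle point stands at a barrier that comes to 20.6 kcal/mol above the separated molecules, in electronic energy at ωB97M-V/def2-TZVP//B3LYP-D3(BJ)/def2-SVP in the gas phase.

The two molecules also form a complex at the reactant end of the path, and this minimum is a starting point of its own. What does the count give from there? The calculation yields a barrier that comes to 25.0 kcal/mol above the complex of the two partners, in electronic energy at ωB97M-V/def2-TZVP//B3LYP-D3(BJ)/def2-SVP in the gas phase.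

How does the figure respond when the method changes? The barrier in electronic energy above the separated molecules in the gas phase, always with the saddle point and the minima on both sides as optimised at B3LYP-D3(BJ)/def2-SVP, comes to 14.0 kcal/mol at B3LYP-D3(BJ)/def2-SVP, 12.9 kcal/mol at B3LYP-D3(BJ)/6-31G(d), 17.9 kcal/mol at M06-2X/6-31G(d), 19.5 kcal/mol at ωB97X-D/6-311+G(d,p) and 20.6 kcal/mol at ωB97M-V/def2-TZVP. Set against the geometry's own level, in electronic energy in the gas phase, the change from B3LYP-D3(BJ)/def2-SVP to B3LYP-D3(BJ)/6-31G(d)//B3LYP-D3(BJ)/def2-SVP lowers the barrier, counted from the separated molecules, by 1.1 kcal/mol. The next comparison keeps the same reference: in electronic energy in the gas phase, the change from B3LYP-D3(BJ)/def2-SVP to M06-2X/6-31G(d)//B3LYP-D3(BJ)/def2-SVP raises the barrier, counted from the separated molecules, by 3.9 kcal/mol. One more comparison remains: in electronic energy in the gas phase, the change from B3LYP-D3(BJ)/def2-SVP to ωB97X-D/6-311+G(d,p)//B3LYP-D3(BJ)/def2-SVP raises the barrier, counted from the separated molecules, by 5.5 kcal/mol.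

And once a continuum of solvent surrounds the molecules, what happens to the barrier? Two solvents and two models make four cases. The opening case reads as a shift: at B3LYP-D3(BJ)/def2-SVP, in electronic energy, a conductor-like polarizable continuum model of acetonitrile in place of the gas phase raises the barrier, counted from the separated molecules, by 1.4 kcal/mol. The other model of that solvent comes next: at B3LYP-D3(BJ)/def2-SVP, in electronic energy, the SMD (solvation model based on density) continuum model of acetonitrile in place of the gas phase moves the barrier, counted from the separated molecules, by 0.1 kcal/mol: the two values count as about the same. Turning to the second solvent, at B3LYP-D3(BJ)/def2-SVP, in electronic energy, a conductor-like polarizable continuum model of toluene in place of the gas phase moves the barrier, counted from the separated molecules, by 0.8 kcal/mol: the two values count as about the same. Its other model closes the four cases: at B3LYP-D3(BJ)/def2-SVP, in electronic energy, the SMD (solvation model based on density) continuum model of toluene in place of the gas phase moves the barrier, counted from the separated molecules, by 0.6 kcal/mol: the two values count as about the same.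

Where does the step lead, once the ring of `CO[C@H]1[C@H](C)N=NN1C(C)(C)C` has closed? The path shows a reaction energy that comes to -21.3 kcal/mol between the minima at the two ends of the path, in electronic energy at B3LYP-D3(BJ)/def2-SVP in the gas phase. The step ends with a reaction energy that comes to -27.2 kcal/mol between the minima at the two ends of the path, in electronic energy at ωB97M-V/def2-TZVP//B3LYP-D3(BJ)/def2-SVP in the gas phase.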